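What sits at the reacting atoms of `C[Si](C)(C)C/[N:1]=[CH:8]/[CH:3]=[N+:9]=[N-:6]>>C[Si](C)(C)C[n:1]1[cH:8][cH:3][n:9][n:6]1`? You can read it straight off the drawing: N1, the imine nitrogen, carries a methylene group, and that methylene bears a trimethylsilyl group; C8 and C3 carry one hydrogen each; N6, the end of the diazo unit, is bonded only to N9. The step drawn here, read from left to right, is a ring closure of an alpha-diazoimine to a 1,2,3-triazole.

What do you have on the left? An open chain: the double bond N1-C8, then C8-C3 drawn as a single bond, then the diazo unit on C3, with a formal plus charge on N9 and a formal minus charge on N6. And on the right? A neutral five-membered ring of three nitrogens and two carbons, where N6 stands between N1 and N9, and N1 has three neighbours: the methylene carbon, C8 and N6.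

Which bond is new? N1-N6 forms, and it joins the imine nitrogen to the end of the diazo unit. Which bonds are gone? You will find no pair of atoms that parts; what you see is a change of drawn order. N1-C8 and C3-N9 drop to single bonds, and C8-C3 rises to a double bond.

The energies are electronic, in the gas phase; one set of geometries, optimised at B3LYP-D3(BJ)/def2-SVP, serves both levels; each reaction energy is taken between the reactant and the product, each at its lowest located minimum. This step's reaction energy is -25.9 kcal/mol at M06-2X/def2-TZVP and -28.1 kcal/mol at ωB97M-V/def2-TZVP; the shift is -2.2 kcal/mol. In this class, with 92 steps counted, the same change of level shifts the reaction energy by -2.4 kcal/mol in the median, by -2.9 kcal/mol to -1.8 kcal/mol in eight of ten; this step, one of those counted, lies inside that span. For a further step of this class, the class's rule gives its reaction energy at ωB97M-V/def2-TZVP as the one at M06-2X/def2-TZVP less 2.4 kcal/mol, give or take 0.6 kcal/mol (how far the span above reaches from its median); that margin is on the change of level alone. Worked on this step, -25.9 kcal/mol less 2.4 kcal/mol makes -28.3 kcal/mol; the value computed at ωB97M-V/def2-TZVP is -28.1 kcal/mol, 0.2 kcal/mol away, inside the margin.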